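`COC(=O)[C:6]1=[CH:8][CH:3]=[CH:2][CH2:1][S:4]1>>COC(=O)[C:6](/[CH:8]=[CH:3]\[CH:2]=[CH2:1])=[S:4]`

`O=[N+]([O-])c1ccc([C:6]2=[CH:8][CH:3]=[CH:2][CH2:1][S:4]2)cc1>>O=[N+]([O-])c1ccc([C:6](/[CH:8]=[CH:3]\[CH:2]=[CH2:1])=[S:4])cc1`

The pair shown is made of two reactions of a single class: from left to right as drawn, a six-electron ring opening of a 2H-thiopyran, in which the bond from sulfur to the saturated ring carbon breaks, to an open-chain thiocarbonyl compound with a cis middle double bond each time.

Single change between the two, noted straight off: the group on C6. The methoxycarbonyl member has an ester group there, and the 4-nitrophenyl member has a benzene ring bearing a nitro group. Left-hand side of each reaction: a six-membered ring of one sulfur and five carbons. Reading round it: S4, C1, C2, C3, C8, C6, and back to S4. C1 is the saturated ring carbon, a methylene, and the ring's two double bonds are C2-C3 and C8-C6. Right-hand side of each: an open chain with no ring, S4 at one end as the thiocarbonyl sulfur on C6, and C1 at the other end as a terminal methylene.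

Bond changes, the same for both members. S4-C1 breaks, and that opens the ring. S4-C6 rises to a double bond. C1-C2 rises to a double bond. C3-C8 rises to a double bond. C2-C3 drops to a single bond. C8-C6 drops to a single bond.

Where the group sits: directly on C6 on both sides, and C6 is itself an atom whose bonds change. In the methoxycarbonyl member, the atom bonded to C6 is the ester's carbonyl carbon. In the 4-nitrophenyl member, it is a benzene ring carbon, with the nitro group on the ring carbon opposite.

What is compared throughout is the electronic reaction energy at B3LYP-D3(BJ)/def2-SVP; both reaction energies are defined alike: the difference between the reactant and the product, each at its lowest located minimum, with the left-hand side subtracted; structures are not part of the comparison: reactants and products are the gas-phase ones in both media; lower means further towards the negative; at 1.0 kcal/mol or less apart, two reaction energies are too close to call.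

In the gas phase, 19.2 kcal/mol is computed as the reaction energy of the methoxycarbonyl member, 15.2 kcal/mol as that of the 4-nitrophenyl member; the two differ by 4.0 kcal/mol, with the 4-nitrophenyl member the lower.

For the reaction energy in a conductor-like polarizable continuum model of acetonitrile the calculation returns 19.3 kcal/mol for the methoxycarbonyl member and 15.0 kcal/mol for the 4-nitrophenyl member, so that the 4-nitrophenyl member lies 4.3 kcal/mol lower.

The 4-nitrophenyl member's reaction energy less the methoxycarbonyl member's equals the energy of an exchange on paper, in which the 4-nitrophenyl member's reaction runs forwards and the methoxycarbonyl member's backwards.

From the gas phase to the conductor-like model of acetonitrile, +0.1 kcal/mol is the shift of the methoxycarbonyl member's reaction energy and -0.2 kcal/mol that of the 4-nitrophenyl member's; the difference was -4.0 kcal/mol and becomes -4.3 kcal/mol: a change of 0.3 kcal/mol.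

From 205 reactions of this class 222 pairs were formed and counted: signs aside, the median is 1.5 kcal/mol for a reaction energy's shift and 0.6 kcal/mol for a difference's change, and 1.3 kcal/mol bounds the change in eight pairs out of ten; for the 181 pairs that can be ranked in the gas phase, the ranking in the conductor-like model of acetonitrile is the same in 173, reversed in none and too close to call in 8; this pair is part of that count.

Looking ahead to the next pair of this class, carry the difference in the gas phase over unchanged; eight times out of ten the difference in the conductor-like model of acetonitrile lies within 1.3 kcal/mol of that; the ranking is kept in 173 of 181 ranked pairs; the 0.6 kcal/mol of a difference compares with 1.5 kcal/mol for a reaction energy on its own: at least double; the 1.3 kcal/mol reflects how the differences scatter, not how accurate the continuum model is.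

Carried over unchanged, this pair's difference would be off by 0.3 kcal/mol, within the 1.3 kcal/mol allowed; and the 4-nitrophenyl member keeps the lower reaction energy from the gas phase to the conductor-like model of acetonitrile.

How often such an estimate holds was counted on some computed cases of the class; for further cases it may hold less often.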